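In `[CH:7]#[N+:1][NH-:5].C[CH:9]=[O:8]>>C[C@@H:9]1[NH:5][N:1]=[CH:7][O:8]1`, a single hydrogen stands on each of C7 and N5, while C9 carries a hydrogen and a methyl group. The step drawn here, read from left to right, is a 1,3-dipolar cycloaddition of a nitrile imine to a carbonyl group. The nitrile imine `[CH:7]#[N+:1][NH-:5]` is a chain of three heavy atoms: C7 is triply bonded to N1, which bears a formal positive charge, and N1 is singly bonded to N5, which bears a formal negative charge. The aldehyde `C[CH:9]=[O:8]` has a double bond between C9 and O8. Two bonds form: C7-O8 forms between the chain's carbon end and the carbonyl oxygen, and N5-C9 forms between its nitrogen end and the carbonyl carbon. C7-N1 drops to a double bond, and O8-C9 drops to a single bond. The product `C[C@@H:9]1[NH:5][N:1]=[CH:7][O:8]1` is a five-membered ring of C9, N5, N1, C7 and O8, free of formal charges, with C9 drawn as a stereocentre. The geometries are those optimised in the gas phase, and a solvent model enters by single-point energies on them; the barriers told here are electronic energies, all at B3LYP-D3(BJ)/def2-SVP; a barrier is counted from the separated molecules. From the gas phase to a conductor-like polarizable continuum model of acetonitrile this step's barrier goes from 5.9 kcal/mol to 8.9 kcal/mol; that makes a shift of +3.0 kcal/mol. Across the 54 steps counted in this class, eight of ten shifts lie from +1.8 kcal/mol to +4.0 kcal/mol, around a median of +2.9 kcal/mol; this step, itself counted, lies within that span. With a further step of the class in view, add 2.9 kcal/mol to the value in the gas phase, and the result estimates that step's barrier in the conductor-like model of acetonitrile, the margin being 1.1 kcal/mol (so far does the span reach from its median); the margin tells how well the one medium's barrier can stand in for the other's, nothing on the continuum model's accuracy. Taking this step as the case, 5.9 kcal/mol plus 2.9 kcal/mol is 8.8 kcal/mol, while the conductor-like model of acetonitrile gives 8.9 kcal/mol, and that leaves 0.1 kcal/mol, inside the margin; with nothing added the gap would be 3.0 kcal/mol.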